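Question: trace the reaction `CCC[N-:7]/[N+:4](C)=[N:8]/C.FC(F)(F)[C:1]#[CH:9]>>CCC[N:7]1[N:4](C)[N:8](C)[CH:9]=[C:1]1C(F)(F)F` from its reactant end to its product end.

Answer: start from the two partners as drawn. In the azimine `CCC[N-:7]/[N+:4](C)=[N:8]/C` three nitrogen atoms form a chain, N7, N4, N8. N7 stands at one end of it, bears the propyl group and carries the formal negative charge. N4 stands in the middle, bears a methyl group and carries the formal positive charge. N8 stands at the other end and bears the second methyl group; it is joined to N4 by a double bond. In the alkyne `FC(F)(F)[C:1]#[CH:9]` a triple bond links C1 and C9. C1 bears the trifluoromethyl group, and C9 bears the hydrogen atom.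

Now the product `CCC[N:7]1[C:1](C(F)(F)F)=[CH:9][N:8](C)[N:4]1C`. Two bonds form: N8-C9 joins a methyl-bearing nitrogen to the carbon with the hydrogen, and N7-C1 joins the propyl-bearing nitrogen to the carbon with the trifluoromethyl group. N8-N4 drops to a single bond. C1 and C9 are joined by a double bond in the product, and the formal charges of the azimine are gone. N4 keeps its methyl group and stays bonded to both N7 and N8. The product holds a ring of five atoms. Walking round it one meets N7, N4, N8, C9 and C1.

The step drawn here, read from left to right, is a 1,3-dipolar cycloaddition of an azimine to an alkyne.

Throughout this answer, the level is B3LYP-D3(BJ)/def2-SVP in the gas phase and the energies are given in electronic energy, unless something else is named; a barrier is counted from the complex of the two partners. In addition, bond orders are Wiberg bond orders in the IAO basis.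

The atoms to watch are the pairs N8 and C9, and N7 and C1. In the calculation, 1% into the stretch of the path in which the bonds change, the electronic energy at B3LYP-D3(BJ)/def2-SVP in the gas phase stands at 6.2 kcal/mol above the complex of the two partners; N8-C9 is 2.56 Å long (bond order 0.08), N7-C1 is 2.66 Å long (0.06).

Where does the transition state lie? The transition state comes at 42% of the stretch of the path in which the bonds change, and judged by how far the bond changes have come, the transition state is early.

How high does the barrier stand? The calculation finds a barrier in electronic energy above the complex of the two partners at B3LYP-D3(BJ)/def2-SVP in the gas phase that comes to 13.5 kcal/mol. Beside it stands a barrier in electronic energy above the complex of the two partners at ωB97M-V/def2-TZVP//B3LYP-D3(BJ)/def2-SVP in the gas phase that comes to 15.7 kcal/mol. The path has a single stage.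

Return to N8-C9 and N7-C1. 49% into the stretch of the path in which the bonds change, the electronic energy at B3LYP-D3(BJ)/def2-SVP in the gas phase stands at 13.0 kcal/mol above the complex of the two partners; N8-C9 is 2.00 Å long (bond order 0.47), N7-C1 is 2.18 Å long (0.36). At 49% of that stretch the path is not yet at its end: the energy there lies 68.8 kcal/mol above the minimum at the product end of the path. For the whole step the calculation gives a reaction energy in electronic energy between the minima at the two ends of the path at B3LYP-D3(BJ)/def2-SVP in the gas phase that comes to -55.8 kcal/mol.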